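`C[c:8]1[n:4][n:2][n:7](-c2ccccc2C=O)[n:3]1`

Which of the bonds C8-N4, N7-N2, C8-N3 and N2-N4 break and which gain order in `C[c:8]1[n:4][n:2][n:7](-c2ccccc2C=O)[n:3]1>>C[C:8]#[N+:3][N-:7]c1ccccc1C=O.[N:4]#[N:2]`, and what barrier belongs to the step?

The step drawn here, read from left to right, is a loss of dinitrogen from a 2,5-disubstituted tetrazole to a nitrile imine.

C8-N4 and N7-N2 are the two bonds that break. C8-N3 rises to a triple bond, and N2-N4 rises to a triple bond as well. The reactant `C[c:8]1[n:4][n:2][n:7](-c2ccccc2C=O)[n:3]1` is a single molecule built on a five-membered ring of one carbon and four nitrogens, running C8, N4, N2, N7, N3 and back to C8. C8 is the one ring carbon and carries a methyl group. N7 is the substituted ring nitrogen and carries a benzene ring through a carbon-nitrogen bond. That benzene ring holds an aldehyde group on the carbon next to the one attached to N7. N2, N3 and N4 carry no substituent. N2 and N4 are neighbours in the ring and lie between C8 and N7 on one side of it; N3 is the single ring atom between C8 and N7 on the other side. Breaking C8-N4 and N7-N2 cuts the ring at two places and releases the N2-N4 unit as a molecule of its own, `[N:4]#[N:2]`, with N2 and N4 joined by the triple bond and bearing nothing else. The open chain `C[C:8]#[N+:3][N-:7]c1ccccc1C=O` keeps C8, N3 and N7 in a row. In it C8 bears the methyl group and the triple bond to N3, N3 carries a formal positive charge, and N7 carries a formal negative charge and the benzene ring. The aldehyde group and the methyl group stand unchanged on both sides of the arrow.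

Electronic energies in the gas phase, barriers from the reactant at its lowest located minimum; both levels on geometries from B3LYP-D3(BJ)/def2-SVP.

The barrier of this step: 37.8 kcal/mol at B3LYP/def2-SVP; 37.5 kcal/mol at B3LYP-D3(BJ)/def2-SVP; the move, -0.3 kcal/mol.

Of its class 125 steps are computed alike: for them that move has a median of 0.0 kcal/mol, and eight of ten lie between -0.5 kcal/mol and +0.2 kcal/mol: this step lies inside that span.

Between B3LYP/def2-SVP and B3LYP-D3(BJ)/def2-SVP the class's median move is small, 0.0 kcal/mol: on a next step of this class computed alike it is the allowance that counts: 0.5 kcal/mol around the barrier at B3LYP/def2-SVP with the median added, as in eight of ten or more of these steps.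

For this step the sum is 37.8 kcal/mol and the barrier at B3LYP-D3(BJ)/def2-SVP 37.5 kcal/mol: 0.3 kcal/mol apart, within the allowance.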